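This case compares two six-membered lactones, the propyl member `CCC[C:2]1=[C:1](OC)[CH2:9][C:6](=O)[O:3][CH2:7]1` and the acetoxy member `CO[C:1]1=[C:2](OC(C)=O)[CH2:7][O:3][C:6](=O)[CH2:9]1`. Both carry a methoxy group on C1, and they differ in the group on C2 alone. In each, a ring double bond joins C1 and C2, and the ring runs on from C2 through C7, O3, C6 and C9 back to C1. The reaction extrudes carbon dioxide and leaves an open diene, as the propyl member's labelled equation shows: `CCC[C:2]1=[C:1](OC)[CH2:9][C:6](=O)[O:3][CH2:7]1>>CCC[C:2]([C:1](OC)=[CH2:9])=[CH2:7].O=[C:6]=[O:3]`. C9-C6 and C7-O3 break. C9-C1 and C2-C7 rise to double bonds, O3-C6 rises to a double bond, and C1-C2 drops to a single bond. The varied group therefore sits on a reacting atom, C2, directly next to C7, the carbon that gives up O3.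

The forecaster pictured positive charge gathering on C7 and spreading over C7, C2 and C1. The forecaster reasoned that the group on C2 would stand at the centre of that allyl array. It reasoned that the inductive character of the group would count most there. An acetoxy group was thought to resist the charge by inductive pull. A propyl group was expected to ease it as a mild donor. The forecaster reasoned as well that the acetoxy group would give up some conjugative stabilisation from the reactant. The forecaster expected the propyl member to have the lower barrier. It guessed a figure for the gap as well.

The level is ωB97M-V/def2-TZVP//B3LYP-D3(BJ)/def2-SVP in the gas phase and the energies are given in electronic energy, unless something else is named; a barrier is counted from the reactant at its lowest located minimum. The blind forecast that the propyl member would have the lower barrier holds: the barrier in electronic energy above the reactant at its lowest located minimum at ωB97M-V/def2-TZVP//B3LYP-D3(BJ)/def2-SVP in the gas phase for the acetoxy member, 36.6 kcal/mol, is higher than that for the propyl member, 33.6 kcal/mol. On the size of the gap, the blind forecast of 2.0 kcal/mol for the gap by which the propyl member would lie below the other, both barriers taken in electronic energy above the reactant at its lowest located minimum at ωB97M-V/def2-TZVP//B3LYP-D3(BJ)/def2-SVP in the gas phase, came out 1.0 kcal/mol too small, which counts as a hit. From one member to the other, the barrier in electronic energy above the reactant at its lowest located minimum at ωB97M-V/def2-TZVP//B3LYP-D3(BJ)/def2-SVP in the gas phase of the acetoxy member lies 3.0 kcal/mol above that of the propyl member.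

The discussion now turns to the two transition states. The bond orders are of Wiberg's kind, in the IAO basis and the charges are IAO charges, at B3LYP-D3(BJ)/def2-SVP. The breaking bond beside the varied group is C7-O3, and its partner in breaking is C9-C6. Taking the propyl member, at the transition state of the propyl member, C9-C6 is less advanced than C7-O3. Turning to the acetoxy member, at the transition state of the acetoxy member, C7-O3 is further along than C9-C6. Along the path from reactant to products, the transition state is central in both members. For the distances and the charges on the reacting atoms, the two members are about the same in the C9-C6 distance, the C7-O3 distance, the charge on C9, the charge on C7, the charge on O3 and the charge on C6, all at the transition state.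

At the end of the step stand the diene and carbon dioxide, and there the reaction energy in electronic energy between the separate, relaxed molecules of the two sides at ωB97M-V/def2-TZVP//B3LYP-D3(BJ)/def2-SVP in the gas phase for the propyl member, -0.8 kcal/mol, and that for the acetoxy member, -0.9 kcal/mol, are about the same. A second comparison of the two barriers remains: the barrier in electronic energy above the reactant at its lowest located minimum at B3LYP-D3(BJ)/def2-SVP in the gas phase for the propyl member, 29.4 kcal/mol, is lower than that for the acetoxy member, 32.1 kcal/mol.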